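`C[BH-:8](C)[N+:2](c1cccc(Cl)c1)=[CH2:3]>>C[B:8](C)[N:2](c1cccc(Cl)c1)[CH3:3]` and `COC(=O)C[N+:2]([BH-:8](C)C)=[CH2:3]>>COC(=O)C[N:2]([B:8](C)C)[CH3:3]`.

The two reactions shown share their class: either one, taken from left to right as drawn, is a hydride shift from boron to carbon in the Lewis adduct of a borane and an imine.

A single group separates the two reactions: the group on N2, which is a 3-chlorophenyl ring in the 3-chlorophenyl member and a (methoxycarbonyl)methyl group in the (methoxycarbonyl)methyl member. The left-hand side of each reaction is one molecule with two opposite formal charges. N2 carries the positive charge and a double bond to the methylene carbon C3, while B8 carries the negative charge, two methyl groups and the hydrogen H8, and is bonded to N2. The right-hand side is one molecule with no formal charges: B8 has three bonds, to N2 and to its two methyl groups, and C3 is a methyl carbon on N2. The bond changes are the same in both members. H8-C3 is a new bond on the right-hand side, B8-H8 is lost, and C3-N2 drops to a single bond. The changed group stands directly on N2, on both sides of each reaction, and N2 is an atom whose bonds change. In the 3-chlorophenyl member, a ring carbon is bonded to N2, and the chlorine stands meta to that carbon. In the (methoxycarbonyl)methyl member, a methylene carbon is bonded to N2, and the ester group stands on that carbon, two bonds from N2.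

Structures are not part of the comparison: reactants and products are those optimised at B3LYP-D3(BJ)/def2-SVP for both levels; both reaction energies are defined alike: the difference between the reactant and the product, each at its lowest located minimum, with the left-hand side subtracted; only the level changes; the reaction energies stay electronic and in the gas phase; lower means further towards the negative; at 1.0 kcal/mol or less apart, two reaction energies are too close to call.

At M06-2X/def2-TZVP the reaction energy of the 3-chlorophenyl member is -38.5 kcal/mol and that of the (methoxycarbonyl)methyl member -36.9 kcal/mol: a difference of 1.6 kcal/mol, and the 3-chlorophenyl member lies lower.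

Taken at ωB97M-V/def2-TZVP, the reaction energy is -38.5 kcal/mol in the 3-chlorophenyl member's case and -37.0 kcal/mol in the (methoxycarbonyl)methyl member's; the two differ by 1.5 kcal/mol, with the 3-chlorophenyl member the lower.

On paper, the (methoxycarbonyl)methyl member's reaction forwards and the 3-chlorophenyl member's backwards add up to an exchange, whose energy is the (methoxycarbonyl)methyl member's reaction energy less the 3-chlorophenyl member's.

From M06-2X/def2-TZVP to ωB97M-V/def2-TZVP, 0.0 kcal/mol is the shift of the 3-chlorophenyl member's reaction energy and -0.1 kcal/mol that of the (methoxycarbonyl)methyl member's; the difference reads +1.6 kcal/mol at M06-2X/def2-TZVP and +1.5 kcal/mol at ωB97M-V/def2-TZVP and so changes by 0.1 kcal/mol.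

For this class the count runs over 115 pairs, which draw on 80 reactions: 0.2 kcal/mol is the median size of a difference's change, 0.6 kcal/mol that of a reaction energy's shift; in eight pairs out of ten the change is 0.4 kcal/mol or less; of 82 pairs with a lower member at M06-2X/def2-TZVP, that member is still the lower at ωB97M-V/def2-TZVP in 78, the other one in none, and the call is too close in 4; that count includes this pair.

If the pair is a new one of this class, the difference at ωB97M-V/def2-TZVP can be put equal to the one at M06-2X/def2-TZVP, a rule that is off by 0.4 kcal/mol or less eight times out of ten; of the 82 ranked pairs the ranking survives in 78; for a single reaction energy the median shift is 0.6 kcal/mol, two times the difference's 0.2 kcal/mol or more; whether either level is right in itself, these counts do not say.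

Carried over unchanged, this pair's difference would be off by 0.1 kcal/mol, within the 0.4 kcal/mol allowed; at M06-2X/def2-TZVP as at ωB97M-V/def2-TZVP, the lower reaction energy belongs to the 3-chlorophenyl member.

How often such an estimate holds was counted on some computed cases of the class; for further cases it may hold less often.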